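Start with the drawing and read off which groups sit on the reacting atoms: `Clc1ccc([C:3]#[N+:9][S-:4])cc1.C[CH:8]=[CH2:2]>>C[C@@H:8]1[S:4][N:9]=[C:3](c2ccc(Cl)cc2)[CH2:2]1`. The step drawn here, read from left to right, is a 1,3-dipolar cycloaddition of a nitrile sulfide to an alkene. What does the left-hand molecule bring? C3 carries a para-chlorophenyl group and is drawn triply bonded to N9, which bears the formal positive charge, and N9 in turn holds S4, which bears the formal negative charge. And the alkene beside it? That is propene: C8 carries a methyl group and one hydrogen, C2 is the methylene end with two hydrogens, and C2-C8 is the double bond. Which new bonds do you have to draw? Two: C3-C2 forms at one end of the three-atom unit, and S4-C8 forms at the other. In the same step C2-C8 drops to a single bond, and C3-N9 is drawn as a double bond in the product. What do you get? You get a ring of five atoms, S4, N9, C3, C2 and C8, drawn with neither formal charge. In that product C8 is a stereocentre, bearing the methyl group, one hydrogen, S4 and C2. The geometries are those optimised in the gas phase, and a solvent model enters by single-point energies on them; all barriers rest on electronic energies from B3LYP-D3(BJ)/def2-SVP; as its zero a barrier has the separated molecules. This step has a barrier of 4.7 kcal/mol in the gas phase and one of 5.9 kcal/mol in a conductor-like polarizable continuum model of toluene: the change of medium shifts the barrier by +1.2 kcal/mol. In the class as counted, 570 steps, the same change of medium shifts the barrier by +1.4 kcal/mol in the median, and by +0.9 kcal/mol to +2.3 kcal/mol in eight of ten; this step belongs to those counted and lies within that span. Turning to a further step of this class, its barrier in the gas phase plus 1.4 kcal/mol stands for the one in the conductor-like model of toluene, in most cases within 0.9 kcal/mol, the farthest that the span runs from its median; no error of a continuum model is in that margin, only the spread of the shift; more than half of the median shift is margin here (0.9 kcal/mol of 1.4 kcal/mol): the direction carries to a further step, the size much less so. This step's barrier by the rule is 4.7 kcal/mol plus 1.4 kcal/mol, which is 6.1 kcal/mol, and the calculation in the conductor-like model of toluene has 5.9 kcal/mol, and that leaves 0.2 kcal/mol, inside the margin; the barrier in the gas phase, left as it is, lies 1.2 kcal/mol from the value computed in the conductor-like model of toluene.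

How often such an estimate holds was counted on some computed cases of the class; for further cases it may hold less often.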